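The forecaster saw the structures, the bonds that change, the level and the medium. It saw no number of the calculation. So these notes start where it started, with the drawing: `C/[CH:1]=[N:5]\N.N[CH2:3][NH2:9]>>[H]/[N:9]=[CH:3]/N.C[CH2:1][NH:5]N`. Before going on, names: partner A is `N[CH2:3][NH2:9]`, which bears C3, H9, H3 and N9, and partner B is `C/[CH:1]=[N:5]\N`, which bears C1 and N5. In partner A, C3 carries H3 and N9 carries H9. In partner B, the drawn double bond is C1-N5, with a methyl group on C1 and an amino group on N5. H9-C1 forms and H3-N5 forms, while N9-H9 breaks and C3-H3 breaks. C3-N9 rises to a double bond and C1-N5 drops to a single bond. The reacting atoms form a ring of six atoms at the transition state: C1, N5, H3, C3, N9 and H9.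

The forecaster reasoned that the polarity would be mismatched. It reasoned that a carbon-nitrogen double bond would want a hydridic hydrogen at carbon and a protonic hydrogen at nitrogen. It argued that here the hydrogen reaching N5 would come off a carbon, and that the hydrogen reaching C1 would come off a nitrogen. The forecaster concluded that this mismatch would raise the barrier, along with the need to organise a cyclic array. The forecaster judged the step to be roughly thermoneutral. It concluded from that that the transition state should be central, with both hydrogens near the midpoint of their journeys. The forecaster assumed that a hydrogen going to carbon would stand at a longer distance than a hydrogen going to nitrogen, since it pictured carbon-hydrogen bonds as longer and the carbon end as softer. It expected H9-C1 to come out longer than H3-N5 at the transition state.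

Now the calculation. For the energies, energies are given in electronic energy at ωB97M-V/def2-TZVP//B3LYP-D3(BJ)/def2-SVP in the gas phase, unless something else is named, and a barrier is counted from the separated molecules. Between the two sides of the step stands a reaction energy of -3.6 kcal/mol in electronic energy between the separate, relaxed molecules of the two sides at ωB97M-V/def2-TZVP//B3LYP-D3(BJ)/def2-SVP in the gas phase.

How high is the climb? The first figure is a barrier in electronic energy above the separated molecules at B3LYP-D3(BJ)/def2-SVP in the gas phase that comes to 45.7 kcal/mol. It splits into parts: the 51.3 kcal/mol of electronic energy to distort partner A, the 14.4 kcal/mol of electronic energy to distort partner B and the electronic interaction energy of -20.0 kcal/mol between them add up to the barrier of 45.7 kcal/mol in electronic energy above the separated molecules at B3LYP-D3(BJ)/def2-SVP in the gas phase. Comparing the two partners, the electronic distortion energy of partner B at B3LYP-D3(BJ)/def2-SVP in the gas phase, 14.4 kcal/mol, is smaller than that of partner A, 51.3 kcal/mol. The second figure for the climb is a barrier in electronic energy above the separated molecules at ωB97M-V/def2-TZVP//B3LYP-D3(BJ)/def2-SVP in the gas phase that comes to 56.6 kcal/mol. The blind forecast of 34.0 kcal/mol for the barrier in electronic energy above the separated molecules at ωB97M-V/def2-TZVP//B3LYP-D3(BJ)/def2-SVP in the gas phase lies 22.6 kcal/mol under the calculated value.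

On to the geometry of the ring. One check on the saddle point: it has a single imaginary frequency of 1455i cm-1. The optimised structure has H9-C1 at 1.51 Å at the transition state, against H9-C1 at 1.11 Å at the product end of the path. The blind forecast of 1.45 Å for H9-C1 at the transition state is 0.06 Å shorter than the calculated value and counts as a hit. The other new bond has H3-N5 at 1.19 Å, against H3-N5 at 1.02 Å at the product end of the path. For this bond, the blind forecast of 1.35 Å for H3-N5 at the transition state is 0.16 Å longer than the calculated value. Of the two bonds that break, one comes with N9-H9 at 1.19 Å, against N9-H9 at 1.02 Å at the reactant end of the path. The other comes with C3-H3 at 1.47 Å at the transition state, against C3-H3 at 1.11 Å at the reactant end of the path. Setting a forming bond beside a breaking one, H3-N5 at the transition state, 1.19 Å, and N9-H9, 1.19 Å, are about the same.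

Next, the motion across the barrier. Of the stretching of the four forming and breaking bonds in the imaginary mode, C3-H3 makes up 29%, and of the stretching of the four forming and breaking bonds in the imaginary mode, H9-C1 makes up 28%. The remaining two are these: of the stretching of the four forming and breaking bonds in the imaginary mode, N9-H9 makes up 21%, and of the stretching of the four forming and breaking bonds in the imaginary mode, H3-N5 makes up 22%.

Then the electrons. One convention here: charges are IAO charges and bond orders are Wiberg bond orders in the IAO basis, at B3LYP-D3(BJ)/def2-SVP. For the hydrogen moving to C1, the charges are a charge of 0.22 e on H9 at the reactant end of the path and a charge of 0.18 e on H9 at the transition state. For the hydrogen moving to N5, they are a charge of 0.10 e on H3 at the reactant end of the path and a charge of 0.20 e on H3 at the transition state. On the bonds to hydrogen, the bond order of H9-C1 at the transition state, 0.33, is smaller than that of H3-N5, 0.60, and the bond order of C3-H3 at the transition state, 0.32, is smaller than that of N9-H9, 0.59. The two bonds between heavy atoms show C3-N9 with a bond order of 1.30 at the transition state and C1-N5 with a bond order of 1.27.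

How far has each bond come? H3-N5 stands at 67% of its change in bond order, and C3-H3 stands at 66% of its change in bond order. H9-C1 stands at 35% of its change in bond order, and N9-H9 stands at 36% of its change in bond order. Pairing them up, at the transition state, H9-C1 is less advanced than H3-N5, and at the transition state, C3-H3 is further along than N9-H9. Against the forecaster's guess that both hydrogens would be near the midpoint of their journeys, H3 lies past the midpoint and H9 short of it. Along the path the bonds change in one stage. The structure has a synchronicity of 0.80 at the transition state. On average the four forming and breaking bonds stand at 51% of their change in bond order at the transition state. As for the look of the transition state, the blind forecast that the transition state would be central holds: this is a central transition state.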